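`C1O[CH2:8][CH2:4][CH2:9][CH:1]=[CH:7]1`

C7-H8, C8-H8 and C4-C9: those are the bonds to make and break in `C1O[CH2:8][CH2:4][CH2:9][CH:1]=[CH:7]1>>C(O[CH:8]=[CH2:4])[CH2:7][CH:1]=[CH2:9]`. The steps of one class all share one pattern of changing bonds between the same elements; in this step a carbon-hydrogen bond forms, a carbon-carbon bond breaks, a carbon-hydrogen bond breaks, two carbon-carbon single bonds become double bonds and a carbon-carbon double bond becomes a single bond; the members are steps that start from one molecule, taken from two public data sets and computed anew. In the steps of one class the same bonds change and the same ones share an atom; the members have at most 10 non-hydrogen atoms.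

What are you looking at on the left? A seven-membered ring of one oxygen and six carbons, with a double bond between C1 and C7. Walk round it from the oxygen. C8 is a methylene carbon bonded to the oxygen, and H8 is one of its two hydrogens. Next come C4 and C9, both methylene carbons, and C9 is bonded to C1. C1 and C7 each carry one hydrogen, and C7 is bonded to an unlabelled methylene carbon that closes the ring at the oxygen.

Where does H8 go? To C7: C8-H8 breaks and C7-H8 forms. C4-C9 breaks too, and the ring opens. You can see that C4-C8 rises to a double bond, C1-C9 rises to a double bond, and C7-C1 drops to a single bond. At the saddle point C7, H8, C8, C4, C9 and C1 make up a ring of six atoms. And what is new in the product? You now have an open chain: the oxygen bears a vinyl group made of C8 and C4, the other end is a second vinyl group made of C1 and C9, and C7 is a methylene carbon that bears the former H8.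

Both barriers are electronic energies in the gas phase, counted from the minimum at the reactant end of the path, on geometries from B3LYP-D3(BJ)/def2-SVP. From M06-2X/def2-TZVP to ωB97M-V/def2-TZVP this step's barrier goes from 67.7 kcal/mol to 68.2 kcal/mol: by +0.5 kcal/mol. For that change the class's median is +1.3 kcal/mol over 50 steps computed alike; eight of ten lie between -0.1 kcal/mol and +2.0 kcal/mol; this step lies inside that span. Here the allowance outweighs the class's median move, +1.3 kcal/mol; for a next step computed alike expect the barrier at ωB97M-V/def2-TZVP within 1.4 kcal/mol of its barrier at M06-2X/def2-TZVP plus the class's median: eight of ten or more of the counted steps lay inside. With nothing added this step's barriers at M06-2X/def2-TZVP and at ωB97M-V/def2-TZVP lie 0.5 kcal/mol apart; once the median is added the distance is 0.8 kcal/mol (the sum: 69.0 kcal/mol): within the allowance; on this step the median added makes the miss larger, not smaller. This step belongs to the 50 steps counted.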